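The reactant `Nc1ccno1` is a ring of five atoms. With labels it is `N[c:2]1[o:1][n:9][cH:5][cH:8]1`. O1 and N9 stand side by side in the ring. C2 is bonded to O1 and to C8, and it carries the amino group outside the ring. C5 is bonded to N9 and to C8, and both C5 and C8 carry one hydrogen each.

What must happen to reach the products `[CH:5]#[N+:9][O-:1]` and `[CH:8]#[C:2]N`? The ring is cut in two places. C2-O1 breaks, and C8-C5 breaks. One fragment keeps C5, N9 and O1, the other keeps C2, C8 and the amino group. All five ring atoms take part, so the reacting atoms at the transition state form a ring of five.

How many stages would one expect? The forecaster reasoned that the step is the reverse of a ring closure between the two fragments. It reasoned that no intermediate would be reasonable, so that the fragments should separate directly through a single transition state.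

Where should the transition state lie, and how high? The forecaster argued that the splitting would be strongly uphill and that the transition state should therefore come late. It reasoned that the barrier should exceed the reaction energy only by the barrier of the reverse ring closure, which it expected to be small.

Which of the two cuts should come first? The forecaster thought that the lone pair of the amino nitrogen could support developing positive character on C2 as the bond to oxygen stretches. It expected the carbon-oxygen bond to give way first and the carbon-carbon bond to come later on the same path.

Now to the path itself, and two conventions are needed for it. For the energies, what follows is electronic energy at B3LYP-D3(BJ)/def2-SVP in the gas phase wherever nothing else is named, with each barrier counted from the minimum at the reactant end of the path. For the bonds, by bond order is meant the Wiberg bond order in the IAO basis, by charge the IAO charge.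

Where do the two breaking bonds stand near the reactant end? The calculation gives a point there: at 25% of the stretch of the path in which the bonds change the electronic energy at B3LYP-D3(BJ)/def2-SVP in the gas phase is 39.9 kcal/mol above the minimum at the reactant end of the path, with C8-C5 at 1.46 Å (bond order 1.15), C2-O1 at 1.91 Å (0.66).

On the sequence of the two cuts the calculation finds that C2-O1 reaches half of its change at 32% of the stretch of the path in which the bonds change, while C8-C5 reaches half of its change at 69% of that stretch. On that question, the blind forecast that C2-O1 would change before C8-C5 along the path holds: along the path C8-C5 lags behind C2-O1.

Where on this stretch is the top? According to the calculation, the transition state comes at 84% of the stretch of the path in which the bonds change. As to its position, the blind forecast that the transition state would be late holds: judged by how far the bond changes have come, the transition state is late.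

What is left of the two bonds at the product end of the stretch? The calculation finds that at 98% of the stretch of the path in which the bonds change the electronic energy at B3LYP-D3(BJ)/def2-SVP in the gas phase is 94.1 kcal/mol above the minimum at the reactant end of the path, with C8-C5 at 2.42 Å (bond order 0.09), C2-O1 at 2.79 Å (0.05). On the number of stages, the blind forecast that the path would run in one stage holds: the path runs in one stage.

How high is the top? The calculation gives a barrier of 97.7 kcal/mol in electronic energy above the minimum at the reactant end of the path at B3LYP-D3(BJ)/def2-SVP in the gas phase. On the same geometries it gives a barrier of 106.1 kcal/mol in electronic energy above the minimum at the reactant end of the path at ωB97M-V/def2-TZVP//B3LYP-D3(BJ)/def2-SVP in the gas phase. As to the height, the blind forecast of 68.0 kcal/mol for the barrier in electronic energy above the minimum at the reactant end of the path at B3LYP-D3(BJ)/def2-SVP in the gas phase came out 29.7 kcal/mol too low.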